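`C[C:5]#[N+:2][S-:4].CO/[CH:3]=[CH:9]/C=O`

Start with what you can read off the drawing: a methyl group sits on C5, a methoxy group on C3 and an aldehyde group on C9, and S4 bears no group at all. Here is the step: `C[C:5]#[N+:2][S-:4].CO/[CH:3]=[CH:9]/C=O>>CO[C@H:3]1[C:5](C)=[N:2][S:4][C@@H:9]1C=O`. The step drawn here, read from left to right, is a 1,3-dipolar cycloaddition of a nitrile sulfide to an alkene.

What are the two molecules on the left? The nitrile sulfide `C[C:5]#[N+:2][S-:4]` is a chain of three atoms, C5, N2 and S4, with a triple bond C5-N2, a formal plus charge on N2 and a formal minus charge on S4. The alkene `CO/[CH:3]=[CH:9]/C=O` has its double bond C3-C9 drawn with the methoxy and aldehyde groups on opposite sides.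

And on the right? You find one molecule, `CO[C@H:3]1[C:5](C)=[N:2][S:4][C@@H:9]1C=O`, with a five-membered ring of three carbons, one nitrogen and one sulfur. Which bonds are new? C5-C3 forms, and S4-C9 forms. Which are gone? No link between two atoms is lost, but C3-C9 drops to a single bond, and C5-N2, triple on the left, is a double bond on the right. Does any atom on the right still bear a formal charge? None does. C3 and C9 are drawn as stereocentres, each with a defined configuration.

Everything here is at B3LYP-D3(BJ)/def2-SVP in the gas phase, the geometries and harmonic frequencies too; both reaction energies are differences between the separate, relaxed molecules of the two sides, product side less reactant side; in this class two molecules become one; each species counts as an ideal gas at 1 atm, 298.15 K. A correction of +15.3 kcal/mol leads from this step's reaction energy of -31.8 kcal/mol in electronic energy to -16.5 kcal/mol in free energy. The entropy term alone comes to +13.5 kcal/mol: the product is one molecule where two moved and turned freely, and that motion is now vibration; the remaining +1.8 kcal/mol of the correction comes from zero-point energy and thermal enthalpy. Over all 22,021 computed steps in which two molecules become one, whatever their class, none larger than 28 non-hydrogen atoms, the corrections have their median at +18.1 kcal/mol; +16.1 kcal/mol to +19.7 kcal/mol holds four in five; so a step of no known class is estimated by its electronic reaction energy plus 18.1 kcal/mol, with 2.0 kcal/mol as the margin. That margin comes from the classes counted, most of them cycloadditions, and does not hold for every class: many steps that join two molecules add only about 15 kcal/mol. Set apart as this class, 792 counted steps show a median correction of +17.5 kcal/mol, with +16.2 kcal/mol to +18.8 kcal/mol for four in five; this step's own correction lies under that range. The class's rule gives a further step's reaction energy in free energy as its electronic reaction energy plus 17.5 kcal/mol, give or take 1.3 kcal/mol (how far that range reaches from its median); neither margin says how accurate a reaction energy is at this level: each measures the spread of the correction. For this step the coarser estimate is -13.7 kcal/mol, the computed value -16.5 kcal/mol: 2.8 kcal/mol away, outside the coarser rule's margin of 2.0 kcal/mol. By the class's rule the estimate is -31.8 kcal/mol plus 17.5 kcal/mol, or -14.3 kcal/mol: a gap of 2.2 kcal/mol to the computed -16.5 kcal/mol, outside that rule's margin of 1.3 kcal/mol; the nearer estimate is the class's. On the same geometries the more reliable ωB97M-V/def2-TZVP gives this step an electronic reaction energy of -39.8 kcal/mol.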